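Let us draw the two dipoles side by side on the board: `COC(=O)C[C:4]#[N+:5][S-:2]` and `CCC[C:4]#[N+:5][S-:2]`. Each is a nitrile sulfide, a chain running from C4 through N5 to S2, and each meets the same partner, `[CH2:1]=[CH:3]c1ccco1`, a furan ring carrying a vinyl group with C3 and C1 as its two alkene carbons. As drawn, C4-C3 forms, S2-C1 forms, C4-N5 drops to a double bond, and C3-C1 drops to a single bond. The drawn products, `COC(=O)CC1=NSC[C@H]1c1ccco1` and `CCCC1=NSC[C@H]1c1ccco1`, each hold a five-membered ring with sulfur and nitrogen in it.

What we have changed sits directly on C4, an atom that gains a bond. In both members the group begins with a methylene. Beyond that methylene, the (methoxycarbonyl)methyl member carries the ester group, and the propyl member ends in a plain alkyl chain.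

The forecaster reasoned that neither group is conjugated with the dipole. It concluded that any difference must be inductive. It reasoned that the furan ring pushes electron density into the vinyl group. The filled alkene orbital should then interact mainly with the empty orbital of the dipole. The forecaster argued that the ester group would pull that empty orbital down through the methylene, and that the propyl chain would be weakly donating. It expected the (methoxycarbonyl)methyl member to have the lower barrier, with the saturated spacer damping the gap.

Before any energy goes on the board, we fix the convention: unless something else is named, an energy here is an electronic energy at ωB97M-V/def2-TZVP on geometries from B3LYP-D3(BJ)/def2-SVP in the gas phase, and a barrier is counted from the separated molecules. On the ordering of the two members, the blind forecast that the (methoxycarbonyl)methyl member would have the lower barrier holds: the barrier in electronic energy above the separated molecules at ωB97M-V/def2-TZVP//B3LYP-D3(BJ)/def2-SVP in the gas phase for the propyl member, 7.2 kcal/mol, is higher than that for the (methoxycarbonyl)methyl member, 5.4 kcal/mol. The blind forecast of 1.2 kcal/mol for the gap by which the (methoxycarbonyl)methyl member would lie below the other, both barriers taken in electronic energy above the separated molecules at ωB97M-V/def2-TZVP//B3LYP-D3(BJ)/def2-SVP in the gas phase, came out 0.6 kcal/mol too small, which counts as a hit. Going from one member to the other, the barrier in electronic energy above the separated molecules at ωB97M-V/def2-TZVP//B3LYP-D3(BJ)/def2-SVP in the gas phase of the propyl member lies 1.8 kcal/mol above that of the (methoxycarbonyl)methyl member.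

Now we turn to the transition states. We take C4-C3 to begin with, the new bond at the carbon bearing the group, and then S2-C1 at the other end of the dipole. Bond orders are Wiberg bond orders in the IAO basis, at B3LYP-D3(BJ)/def2-SVP. Setting the two members next to each other, the two members are about the same in the C4-C3 distance, the S2-C1 distance, the share of its change in bond order that C4-C3 has made and the share of its change in bond order that S2-C1 has made, all at the transition state. Within each member we then ask how the two forming bonds stand against each other. At the transition state of the (methoxycarbonyl)methyl member, S2-C1 and C4-C3 are about equally far along, and at the transition state of the propyl member, S2-C1 and C4-C3 are about equally far along. As for the position along the path, the transition state is early in both members.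

Next we look at where the step ends, with the ring closed. For the two products, the reaction energy in electronic energy between the separate, relaxed molecules of the two sides at ωB97M-V/def2-TZVP//B3LYP-D3(BJ)/def2-SVP in the gas phase for the propyl member, -47.0 kcal/mol, is higher than that for the (methoxycarbonyl)methyl member, -52.0 kcal/mol.

One pair of barriers remains for the board, taken at the level of the geometries. There, the barrier in electronic energy above the separated molecules at B3LYP-D3(BJ)/def2-SVP in the gas phase for the propyl member, 3.1 kcal/mol, is higher than that for the (methoxycarbonyl)methyl member, 1.1 kcal/mol.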